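The reactant `C[N:4]([N:8]=O)[O:1][CH3:6]` carries three groups on N4: a methyl group, a methoxy group attached through O1, and a nitroso group attached through N8; the product is `C[N:4]([N+:8](=O)[CH3:6])[O-:1]`. A class here gathers steps in which the same bonds change; in this step a carbon-nitrogen bond forms and a carbon-oxygen bond breaks; its fellow members are steps that start from one molecule, from two public data sets, recomputed here. For the class it counts which bonds change and which of them share an atom, nothing else in the molecule; no member has more than 10 non-hydrogen atoms. The atoms that take part form a chain of four, with C6 bonded to O1, O1 to N4 and N4 to N8. C6 is the methyl carbon of the methoxy group: it bears three hydrogens, and O1 is its one heavy neighbour. O1 has two neighbours in the reactant, C6 and N4, and no atom of this molecule bears a formal charge as drawn. N8 has two neighbours, N4 and the terminal oxygen, to which it is doubly bonded. C6 and N8 stand at the two ends of the chain, and no bond joins them in the reactant. Between reactant and product, C6-O1 breaks and C6-N8 forms. New in the product is a methyl group on N8, which now has three neighbours and a formal positive charge, while O1, bonded to N4 alone, bears a formal negative charge. The two barriers are taken from the minimum at the reactant end of the path; one level serves throughout, B3LYP-D3(BJ)/def2-SVP in the gas phase, for geometries and harmonic frequencies too; in this class one molecule passes through the saddle point. Zero-point energy is what a molecule's vibrations keep at absolute zero; a barrier takes in its change from starting point to saddle point. A correction of -1.5 kcal/mol leads from this step's barrier of 49.3 kcal/mol in electronic energy to 47.8 kcal/mol with zero-point energy. Four in five of 111 counted steps of the class show a correction from -2.2 kcal/mol to -1.4 kcal/mol, median -1.9 kcal/mol; this step's correction lies inside that range. Taking 1.9 kcal/mol off the electronic barrier of each of these steps gave the one with zero-point energy to within 0.5 kcal/mol in at least four cases in five: the margin to keep. Tried on this step: 49.3 kcal/mol with 1.9 kcal/mol taken off comes to 47.4 kcal/mol; the calculation gives 47.8 kcal/mol: 0.4 kcal/mol off, inside the margin.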